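In `C[C:8](N)([OH:2])[CH:9](C)CN>>C[C:8](N)=[O:2].C[CH2:9]CN`, one bond has to be made, C9-H2, and two have to be broken, O2-H2 and C8-C9, while C8-O2 rises to a double bond. By its class are meant the steps of two public data sets, computed anew, that share its pattern of bonds formed, broken and changed in order between the same elements. The reactant `C[CH:9](CN)[C:8](C)(N)[OH:2]` is an open chain, with no ring as drawn and no formal charge on any atom. C8 has four substituents: a methyl group, an amino group, the hydroxyl group made up of O2 and H2, and C9. C9 in turn carries one hydrogen of its own, a methyl group and an aminomethyl group, and it is joined to C8. H2 is therefore the hydroxyl hydrogen, and its new partner is the carbon next to the one that bears O2. One molecule enters the step and two leave it, with no other species taking part. Cutting C8-C9 divides the carbon skeleton into a two-carbon fragment that holds C8 and a three-carbon fragment that holds C9. At the saddle point, C8, O2, H2 and C9 form a ring of four atoms. Both nitrogen atoms keep their bonds as drawn: the amino group stays on C8, and the aminomethyl group stays on C9. The two products are acetamide, `C[C:8](N)=[O:2]`, in which C8 bears its methyl group, its amino group and a double bond to O2, and propylamine, `C[CH2:9]CN`, in which C9 bears two hydrogens, the former H2 among them, beside its methyl and aminomethyl groups. Geometries from B3LYP-D3(BJ)/def2-SVP; on them electronic energies in the gas phase, barriers from the minimum at the reactant end of the path. -0.1 kcal/mol: by so much this step's barrier moves from M06-2X/def2-TZVP, 70.3 kcal/mol, to ωB97M-V/def2-TZVP, 70.2 kcal/mol. Among the 194 steps of its class computed alike the median move is -0.3 kcal/mol; between -1.2 kcal/mol and 0.0 kcal/mol lie eight of ten: this step lies inside that span. A small median move, -0.3 kcal/mol: what counts on a next step of this class computed alike is the allowance, 0.9 kcal/mol around the barrier at M06-2X/def2-TZVP with the median added: it held in eight of ten or more of these steps. This step's own sum, 70.0 kcal/mol, misses its barrier at ωB97M-V/def2-TZVP by 0.2 kcal/mol: within the allowance; without the median added the miss is 0.1 kcal/mol; this step is one of the 194 steps counted.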